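`C[C:8](C)=[O+:6][O-:3].COC(=O)CC[OH:1]>>COC(=O)CC[O:1][C:8](C)(C)[O:6][OH:3]`

`C[C:8](C)=[O+:6][O-:3].Fc1cccc(C[OH:1])c1>>C[C:8](C)([O:6][OH:3])[O:1]Cc1cccc(F)c1`

One class holds both reactions shown: taken from left to right as drawn, either one is an addition of the O-H bond of a single water or alcohol molecule across a carbonyl oxide, computed in the gas phase.

The left-hand side of both reactions holds the same carbonyl oxide, `C[C:8](C)=[O+:6][O-:3]`: C8 carries two methyl groups and a double bond to O6, and O6, formally positive, is bonded to O3, formally negative. Beside it stands one alcohol, in which O1 carries H1 and a methylene carbon: `COC(=O)CC[OH:1]` in the (methoxycarbonyl)methyl member, `Fc1cccc(C[OH:1])c1` in the 3-fluorophenyl member. The right-hand side of each reaction is a single uncharged molecule, `COC(=O)CC[O:1][C:8](C)(C)[O:6][OH:3]` and `C[C:8](C)([O:6][OH:3])[O:1]Cc1cccc(F)c1` respectively. Two bonds are new there, C8-O1 and O3-H1; O1-H1 is lost, and C8-O6 drops to a single bond. The formal charges on O6 and O3 are gone. The one changed group is the substituent on the methylene carbon bonded to O1. In the (methoxycarbonyl)methyl member it is a second methylene carbon bearing the ester group; in the 3-fluorophenyl member it is a benzene ring with fluorine meta to the ring carbon attached to that methylene carbon. On both sides of each reaction, the methylene carbon stands between this group and O1, and on the right-hand side O1 stands between the methylene carbon and C8.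

The four reaction energies are computed at B3LYP-D3(BJ)/def2-SVP for the gas phase; the structures of reactants and products were optimised once, at B3LYP-D3(BJ)/def2-SVP, and their harmonic frequencies come from that level too; a difference of 1.0 kcal/mol or less is too close to call; above that, the lower reaction energy is the more negative or less positive one; for both members the reaction energy is taken between the separate, relaxed molecules of the two sides, right-hand side less left-hand side; the conditions behind a free energy are an ideal gas at 1 atm for each molecule, and 298.15 K; both reactions join two molecules into one; the entropy lost with the free motion of two molecules enters only the free energy, with a plus sign.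

In electronic energy the (methoxycarbonyl)methyl member shows a reaction energy of -43.8 kcal/mol, the 3-fluorophenyl member one of -44.0 kcal/mol: too close to call, the difference being 0.2 kcal/mol.

The (methoxycarbonyl)methyl member has a reaction energy of -26.7 kcal/mol in free energy, the 3-fluorophenyl member one of -28.6 kcal/mol; the two differ by 1.9 kcal/mol, with the 3-fluorophenyl member the lower.

The 3-fluorophenyl member's reaction energy less the (methoxycarbonyl)methyl member's equals the energy of an exchange on paper, in which the 3-fluorophenyl member's reaction runs forwards and the (methoxycarbonyl)methyl member's backwards.

As the kind of energy changes, the (methoxycarbonyl)methyl member's reaction energy shifts by +17.1 kcal/mol, the 3-fluorophenyl member's by +15.4 kcal/mol; the difference reads -0.2 kcal/mol in electronic energy and -1.9 kcal/mol in free energy and so changes by 1.7 kcal/mol.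

In this class, where 132 pairs of 95 reactions are counted, by size, reaction energies shift by 15.4 kcal/mol in the median and differences change by 0.7 kcal/mol; eight in ten differences change by no more than 1.6 kcal/mol; a lower member can be named in electronic energy in 87 pairs: in free energy the same member is lower in 79, the other in 1, and the call is too close in 7; the pairs counted for the class include this pair.

For one more pair from the class, take the difference as it stands in electronic energy and use that value in free energy: eight pairs out of ten stay within 1.6 kcal/mol; in 79 of the 87 ranked pairs the lower member stays the same; for a single reaction energy the median shift is 15.4 kcal/mol: at least twice a difference's 0.7 kcal/mol; what is measured is the change of the kind of energy, not the error of the harmonic treatment.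

This pair: a change of 1.7 kcal/mol in the difference, outside the 1.6 kcal/mol that covers eight pairs in ten; the call is too close in electronic energy; in free energy the lower reaction energy belongs to the 3-fluorophenyl member.

How often such an estimate holds was counted on some computed cases of the class; for further cases it may hold less often.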